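Groups on the reacting atoms, read off `CC(=O)[C:3]#[N+:5][O-:1].CO[C@@H](C)[CH:2]=[O:8]>>CO[C@@H](C)[C@H:2]1[O:1][N:5]=[C:3](C(C)=O)[O:8]1`: an acetyl group on C3, and on C2 a hydrogen plus a carbon holding a methoxy group and a methyl group.

As drawn, from left to right, this step is a 1,3-dipolar cycloaddition of a nitrile oxide to a carbonyl group.

The nitrile oxide `CC(=O)[C:3]#[N+:5][O-:1]` offers three reacting atoms in a row: C3 is triple-bonded to N5, and N5 is bonded to O1. N5 carries a formal plus charge and O1 a formal minus charge. The acetyl group is attached to C3 through its ketone carbon, and that ketone stays as drawn on both sides of the arrow.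

The aldehyde `CO[C@@H](C)[CH:2]=[O:8]` brings C2 and O8, joined by a double bond. C2 also holds the aldehyde hydrogen and is attached to a stereocentre. That stereocentre carries the methoxy group, the methyl group and a hydrogen, which places the methoxy oxygen two bonds from C2.

Two bonds form: C3-O8 joins the carbon end of the nitrile oxide to the aldehyde oxygen, and O1-C2 joins the oxygen end of the nitrile oxide to the aldehyde carbon. C3-N5 drops to a double bond, and O8-C2 drops to a single bond. N5-O1 is drawn as a single bond on both sides of the arrow, and the formal charges on N5 and O1 are gone in the product.

New in the product `CO[C@@H](C)[C@H:2]1[O:1][N:5]=[C:3](C(C)=O)[O:8]1` is a five-membered ring of C2, O1, N5, C3 and O8. C3 now bears the acetyl group, a double bond to N5 and O8. C2 now bears its hydrogen, the side chain, O1 and O8, and it is a new stereocentre, while the stereocentre of the side chain is drawn unchanged.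

B3LYP-D3(BJ)/def2-SVP, gas phase, for energies, geometries and harmonic frequencies alike; in this class two molecules meet at the saddle point, and both barriers count from the separated molecules.

Added here is the change in zero-point energy, the energy that a molecule's vibrations keep even at absolute zero.

The barrier goes from 7.9 kcal/mol in electronic energy to 9.0 kcal/mol with zero-point energy: by +1.1 kcal/mol.

47 reactions counted for the class: a median correction of +1.0 kcal/mol, four in five between +0.7 kcal/mol and +1.7 kcal/mol.

What to try on a further reaction of the class: add 1.0 kcal/mol, allow a margin of 0.7 kcal/mol; at least four cases in five stayed inside that.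

For this reaction the sum is 8.9 kcal/mol, the computed barrier 9.0 kcal/mol: a gap of 0.1 kcal/mol, inside the margin.

How often such an estimate holds was counted on some computed cases of the class; for further cases it may hold less often.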